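Let us begin with what the forecaster had in hand, and what it lacked. It saw the two drawn molecules, the list of bonds that change, the method and the question. It saw no energy, no length, no charge. You are in the same position for the next few minutes, so look at the drawing with me.

Here is the reaction: `C/[CH:9]=[CH:5]/N.[H]/[N:4]=[C:6](\C)N>>C[C@@:6]1(N)[NH:4][C@H:9](C)[C@H:5]1N`. For names, partner A is `C/[CH:9]=[CH:5]/N`, which bears C5 and C9, and partner B is `[H]/[N:4]=[C:6](\C)N`, which bears N4 and C6. Partner A has an amino group on C5 and a methyl group on C9, with a double bond between these two carbons. Partner B has a double bond between N4 and C6, and C6 also bears a methyl group and an amino group. What must happen? C6-C5 forms, N4-C9 forms, and the product `C[C@H]1N[C@@](C)(N)[C@@H]1N` holds a ring of four atoms, three carbons and one nitrogen.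

How did the forecaster go on from there? The forecaster reasoned that a ring closure of this kind between two double bonds would be difficult for the orbitals. It thought that C9 should be the nucleophilic carbon of partner A and that C6 should be the electrophilic carbon of partner B. The forecaster argued that the natural pairing would therefore join C9 to C6, while the bonds as given join the atoms the other way round. From this mismatch it expected a high barrier. The forecaster judged C6 to be the strongest electrophilic centre, so it expected the contact from C6 to C5 to be the tighter one at the saddle point. It expected the contact from N4 to C9 to be still wide open there. The forecaster reasoned that two double bonds would have to be disrupted and a small ring built, so the transition state should lie late.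

Now to the calculation, beginning with geometry. At the saddle point the reacting atoms form a ring of four atoms. How close have the two carbons come? The optimised structure has a C6-C5 distance of 2.31 Å at the transition state, against a C6-C5 distance of 1.57 Å at the product end of the path. The blind forecast of 2.05 Å for C6-C5 at the transition state came out 0.26 Å too short. And the nitrogen end? There you find an N4-C9 distance of 1.89 Å, to be set beside an N4-C9 distance of 1.47 Å at the product end of the path. On this second contact, the blind forecast of 2.45 Å for N4-C9 at the transition state came out 0.56 Å too long.

Lengths are one measure; bond orders are another. A word on definitions: charges are IAO charges and bond orders are Wiberg bond orders in the IAO basis, at B3LYP-D3(BJ)/def2-SVP. In these terms, the bond order of N4-C9 at the transition state, 0.47, is larger than that of C6-C5, 0.21. The two former double bonds show a bond order of 1.21 for C5-C9 at the transition state and a bond order of 1.19 for C6-N4. How far along is the whole event? By the bond orders, the two forming bonds have made 35% of their change in bond order on average. Concerning the place of the saddle point on the path, the blind forecast that the transition state would be late does not hold: the saddle point is early.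

What does it cost to get there? Before any energy, the convention: the level is ωB97M-V/def2-TZVP//B3LYP-D3(BJ)/def2-SVP in the gas phase and the energies are given in electronic energy, unless something else is named; a barrier is counted from the complex of the two partners. It helps to split the climb into parts. The 25.6 kcal/mol of electronic energy to distort partner A, the 11.1 kcal/mol of electronic energy to distort partner B and the electronic interaction energy of 26.5 kcal/mol between them add up to the barrier of 63.2 kcal/mol in electronic energy above the separated molecules at B3LYP-D3(BJ)/def2-SVP in the gas phase. You can also ask what the ring closure returns at its end, and the computed path has a reaction energy in electronic energy between the minima at the two ends of the path at ωB97M-V/def2-TZVP//B3LYP-D3(BJ)/def2-SVP in the gas phase that comes to 2.7 kcal/mol.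

That leaves the height of the saddle point itself. The calculation finds a barrier of 71.7 kcal/mol in electronic energy above the complex of the two partners at ωB97M-V/def2-TZVP//B3LYP-D3(BJ)/def2-SVP in the gas phase. The blind forecast of 40.0 kcal/mol for the barrier in electronic energy above the complex of the two partners at ωB97M-V/def2-TZVP//B3LYP-D3(BJ)/def2-SVP in the gas phase came out 31.7 kcal/mol too low.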